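For the step `[H]/N=[C:7](\OC)[CH2:5][CH:2](N)[CH:6]=C>>N[CH:2]=[CH2:5].[H]/N=[C:7](/OC)[CH:6]=C`, what are the barrier, the lengths of the changing bonds at the transition state and the look of that transition state?

The forecaster pictured a concerted fragmentation and recombination on first seeing the structures. The drawing gives the frame for that picture. In `[H]/N=[C:7](/[CH2:5][CH:2](N)[CH:6]=C)OC`, C7 bears the imine nitrogen and the methoxy group, and the methylene carbon C5 links C7 to C2. C2 bears the amino group and the vinyl group, and C6 is the inner carbon of that vinyl group. On the product side stand `[CH2:5]=[CH:2]N`, which holds C2 and C5, and `[H]/N=[C:7](\[CH:6]=C)OC`, which holds C7 and C6. So C7-C6 forms, C2-C6 breaks, C5-C7 breaks and C2-C5 rises to a double bond.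

The forecaster reasoned that the amino group on C2 would be the decisive substituent. It argued that the nitrogen lone pair would push in as C2 lost its bond to C6. That push should give C2-C5 enamine character and should drive the heterolysis of C5-C7. The forecaster judged that C7 could carry the electron excess through its nitrogen and methoxy group as its new bond to C6 grew. It concluded that both ends of the shift would be electronically reasonable. The forecaster still expected a tight cyclic arrangement with strong charge separation along the way. It therefore expected the height of the barrier to come from that tight and polar arrangement.

The same reasoning should fix the two lengths at the transition state. The forecaster reasoned that the amino group would make bond loss at C2 easy, so C2-C6 should be stretched somewhat past its midpoint. It expected C7-C6 to remain long since the alkene carbon should only be starting to pyramidalize. The forecaster judged the reorganization synchronous enough to set the transition state centrally between reactant and product.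

Now the calculation, energies to begin with. Here barriers are counted from the minimum at the reactant end of the path; unless something else is named they are given in electronic energy, in the gas phase, at ωB97M-V/def2-TZVP//B3LYP-D3(BJ)/def2-SVP. Between the two ends, the step carries a 13.4 kcal/mol reaction energy in electronic energy between the minima at the two ends of the path at ωB97M-V/def2-TZVP//B3LYP-D3(BJ)/def2-SVP in the gas phase. How high is the climb to the transition state? The calculation arrives at a barrier in electronic energy above the minimum at the reactant end of the path at ωB97M-V/def2-TZVP//B3LYP-D3(BJ)/def2-SVP in the gas phase that comes to 88.6 kcal/mol. The blind forecast of 38.0 kcal/mol for the barrier in electronic energy above the minimum at the reactant end of the path at ωB97M-V/def2-TZVP//B3LYP-D3(BJ)/def2-SVP in the gas phase came out 50.6 kcal/mol too low.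

Next comes the geometry, where the reacting atoms form a ring of four atoms at the transition state. For all that concerns the bonds and atoms, the bond orders are of Wiberg's kind, in the IAO basis and the charges are IAO charges, at B3LYP-D3(BJ)/def2-SVP. How far has the bond from C2 to the vinyl group stretched? The optimised structures have a C2-C6 distance of 1.52 Å at the reactant end of the path and a C2-C6 distance of 2.21 Å at the transition state. The forecast of 2.05 Å for C2-C6 came out 0.16 Å too short. The new bond is the next question. Here the optimised structures show a C7-C6 distance of 1.48 Å at the product end of the path and a C7-C6 distance of 1.79 Å at the transition state. The forecast of 2.30 Å for C7-C6 came out 0.51 Å too long. The bond from C7 to the methylene carbon comes next, with a C5-C7 distance of 1.51 Å at the reactant end of the path and a C5-C7 distance of 1.52 Å at the transition state.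

What do the bond orders say at the saddle point? The computed structure has a C7-C6 bond order of 0.64 and a C2-C6 bond order of 0.28. Beside these stand a C5-C7 bond order of 0.94 and a C2-C5 bond order of 1.02. The atoms at the two breaking bonds can be read in the same way. For the vinyl carbon the path has a charge of -0.14 e on C6 at the reactant end of the path and a charge of -0.23 e on C6 at the transition state. For the carbon bearing the amino group it has a charge of 0.01 e on C2 at the reactant end of the path and a charge of 0.12 e on C2 at the transition state.

How far has each bond come on its way from reactant to product? C7-C6 stands at 63% of its change in bond order, and C2-C6 stands at 72% of its change in bond order. C5-C7 stands at 5% of its change in bond order. As for the course of the path, along the path C2-C6 changes before C5-C7, and along the path C5-C7 lags behind C7-C6. The path runs in two stages through a single transition state, with no minimum between them. The reorganization is thus less synchronous than the forecaster expected. The three forming and breaking bonds have made 47% of their change in bond order on average at the transition state. The blind forecast that the transition state would be central holds: this is a central transition state.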